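As drawn, both molecules carry the same five-membered ring: `CC(=O)c1cccc(-[c:5]2[n:4][s:3][c:7](=O)[o:9]2)c1` is the acetyl member and `CCc1cccc(-[c:5]2[n:4][s:3][c:7](=O)[o:9]2)c1` the ethyl member. C5 bears the phenyl ring and is bonded to N4 and O9, N4 is bonded to S3, S3 is bonded to C7, and C7 carries a carbonyl oxygen and closes the ring at O9. Two ring bonds break, C5-O9 and S3-C7. Carbon dioxide departs with C7 and O9, while C5, N4 and S3 stay on the phenyl ring as a nitrile sulfide. The one change lies on that phenyl ring: an acetyl group in one member and an ethyl group in the other, at the position meta to the ring carbon that bears C5. Neither group sits on a reacting atom or next to one.

From these structures the forecaster reasoned that neither group could conjugate directly with C5 from the meta position. It expected only inductive and weak field effects to reach the reacting centre. An electron-withdrawing acetyl group should very slightly disfavour any positive character at C5 in the transition state, and a weakly donating ethyl group should have the opposite, equally small influence. The forecaster expected the ethyl member to have the marginally lower barrier, but it judged the difference small enough to count the two barriers as effectively the same.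

What follows is electronic energy at ωB97M-V/def2-TZVP on geometries from B3LYP-D3(BJ)/def2-SVP in the gas phase wherever nothing else is named, with each barrier counted from the reactant at its lowest located minimum. The blind forecast that the two barriers would come out about the same does not hold: the barrier in electronic energy above the reactant at its lowest located minimum at ωB97M-V/def2-TZVP//B3LYP-D3(BJ)/def2-SVP in the gas phase for the acetyl member, 42.3 kcal/mol, is higher than that for the ethyl member, 41.0 kcal/mol. On the size of the difference, the blind forecast of 0.4 kcal/mol for the gap between the two barriers in electronic energy above the reactant at its lowest located minimum at ωB97M-V/def2-TZVP//B3LYP-D3(BJ)/def2-SVP in the gas phase came out 0.9 kcal/mol too small. Side by side, the barrier in electronic energy above the reactant at its lowest located minimum at ωB97M-V/def2-TZVP//B3LYP-D3(BJ)/def2-SVP in the gas phase of the ethyl member lies 1.3 kcal/mol below that of the acetyl member.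

Attention now turns to the transition state of each member. The phenyl ring carrying the varied group is attached at C5, and C5-O9 is the ring bond at that carbon. The other breaking bond, S3-C7, joins the sulfur to the carbonyl carbon. Bond orders are Wiberg bond orders in the IAO basis, at B3LYP-D3(BJ)/def2-SVP. How far has each bond come in the two members? The two members are about the same in the C5-O9 distance, the S3-C7 distance, the share of its change in bond order that C5-O9 has made and the share of its change in bond order that S3-C7 has made, all at the transition state. Within each member the two bonds can be compared with one another. At the transition state of the acetyl member, S3-C7 is less advanced than C5-O9. C5-O9 is further along than S3-C7 at the transition state of the ethyl member. As for the position of the saddle point along the path, the transition state is late in both members. For the separated products of the step, the reaction energy in electronic energy between the separate, relaxed molecules of the two sides at ωB97M-V/def2-TZVP//B3LYP-D3(BJ)/def2-SVP in the gas phase for the acetyl member, 22.5 kcal/mol, and that for the ethyl member, 21.7 kcal/mol, are about the same. Beside this stands the pair of barriers from the method that supplied the geometries, where the barrier in electronic energy above the reactant at its lowest located minimum at B3LYP-D3(BJ)/def2-SVP in the gas phase for the ethyl member, 33.5 kcal/mol, is lower than that for the acetyl member, 34.7 kcal/mol.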